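Which groups sit on or next to the reacting atoms in `CC(=O)[N-:9][N+:2](C)=[CH2:3].C[C:7]#[C:1]Br>>CC(=O)[N:9]1[N:2](C)[CH2:3][C:7](C)=[C:1]1Br`? In `CC(=O)[N-:9][N+:2](C)=[CH2:3]` the nitrogen N9 bears an acetyl group, joined through its carbonyl carbon, and a formal negative charge. Its neighbour N2 bears a methyl group and a formal positive charge. N2 is double-bonded to C3, a methylene end that carries two hydrogens. In `C[C:7]#[C:1]Br` C7 and C1 are joined by a triple bond; C7 bears a methyl group and C1 a bromine atom. As drawn, from left to right, this step is a 1,3-dipolar cycloaddition of an azomethine imine to an alkyne.

Which atoms of the two molecules meet? The labels of the product `CC(=O)[N:9]1[N:2](C)[CH2:3][C:7](C)=[C:1]1Br` settle it: C3 is bonded to C7, and N9 is bonded to C1. So C3-C7 forms and N9-C1 forms, two new bonds, one at each end of the three-atom chain N9, N2, C3. The end bearing the acetyl group meets the alkyne carbon bearing bromine, and the methylene end meets the alkyne carbon bearing the methyl group.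

What happens to the bonds already there? C3-N2 drops to a single bond, and C7-C1 drops to a double bond. No bond breaks outright as drawn: every atom of both molecules stays in the product.

What becomes of the formal charges? The product is drawn with none. N9 and N2 are both neutral, and each has three single bonds.

What ring results? The product `CC(=O)[N:9]1[C:1](Br)=[C:7](C)[CH2:3][N:2]1C` holds a five-membered ring. Going round it, one meets N9, N2, C3, C7 and C1, and the two nitrogens are neighbours.

Where do the groups end up? Each stays on its atom: the acetyl group on N9, a methyl group on N2, the other methyl group on C7, the bromine atom on C1. C3 remains a methylene, now bonded to N2 and C7, and it is the one ring atom that carries hydrogens. The double bond C7-C1 has a methyl group at one end and a bromine atom at the other, and C1 is also bonded to N9, the nitrogen with the acetyl group.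

How far a bond has come means the share that it has made of its change in Wiberg bond order between the path's two ends; energies are electronic, at B3LYP-D3(BJ)/def2-SVP, in the gas phase, counted from the complex of the two partners. This step's barrier is 16.8 kcal/mol and its reaction energy -52.6 kcal/mol. At the saddle point C3-C7 measures 2.22 Å (bond order 0.30) and N9-C1 measures 2.46 Å (bond order 0.19).

At the saddle point the two forming bonds have come 24% of their way on the mean; its class, 57 steps computed alike, has a median of 24%, with eight of ten from 23% to 26%: this step lies at that median. Halved at the median of their reaction energies, -58.7 kcal/mol, these steps show a median of 24% at the saddle points of the more downhill half and of 25% in the other half: in this class the two halves do not part clearly; this step is of the less downhill half. Its class beside two others computed alike, in the order of their median reaction energies; each gives that median and the median of how far the bonds have come at the saddle points: this step's own class, 57 steps: -58.7 kcal/mol, 24%; 174 steps of the kind a 6 pi electrocyclic ring closure: -22.7 kcal/mol, 40%; 34 steps of the kind a Nazarov cyclisation: -2.8 kcal/mol, 45%.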